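`CC(=O)[C:3]#[N+:2][N-:7]C.Br[C:8]#[CH:6]`

Two bonds have to be made: C3-C8 forms and N7-C6 forms, and none has to be broken outright. The first reactant, `CC(=O)[C:3]#[N+:2][N-:7]C`, is a chain of three atoms, C3, N2 and N7, drawn with a triple bond from C3 to N2, a positive formal charge on N2 and a negative formal charge on N7. C3 also bears an acetyl group and N7 a methyl group. The second reactant, `Br[C:8]#[CH:6]`, is an alkyne with bromine on C8 and hydrogen on C6. Each end of the three-atom chain is joined to one alkyne carbon, so a ring closes. The product `CC(=O)[c:3]1[n:2][n:7](C)[cH:6][c:8]1Br` holds a five-membered ring made of C3, N2, N7, C6 and C8. In it the bromine-bearing carbon stands next to the acetyl-bearing carbon, and the methyl-bearing nitrogen stands next to the carbon with hydrogen.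

The saddle point and the minima on both sides of it were optimised at B3LYP-D3(BJ)/def2-SVP in the gas phase; every further calculation is a single point on those structures. How high is the barrier at the geometry's own level? What do the other levels give for the same saddle point? For all that comes next, energies are given in electronic energy at B3LYP-D3(BJ)/def2-SVP in the gas phase, unless something else is named, and a barrier is counted from the separated molecules.

The optimised structures themselves yield a barrier in electronic energy above the separated molecules at B3LYP-D3(BJ)/def2-SVP in the gas phase that comes to 6.2 kcal/mol. The single points are then taken by name, one after another. Next comes a barrier in electronic energy above the separated molecules at B3LYP/def2-SVP//B3LYP-D3(BJ)/def2-SVP in the gas phase that comes to 13.1 kcal/mol. Beside it stands a barrier in electronic energy above the separated molecules at B3LYP/6-31G(d)//B3LYP-D3(BJ)/def2-SVP in the gas phase that comes to 11.8 kcal/mol. A further single point yields a barrier in electronic energy above the separated molecules at B3LYP-D3(BJ)/def2-TZVP//B3LYP-D3(BJ)/def2-SVP in the gas phase that comes to 8.7 kcal/mol. Two single points remain. One of them delivers a barrier in electronic energy above the separated molecules at M06-2X/6-31G(d)//B3LYP-D3(BJ)/def2-SVP in the gas phase that comes to 8.7 kcal/mol. The second delivers a barrier in electronic energy above the separated molecules at PBE0-D3(BJ)/def2-SVP//B3LYP-D3(BJ)/def2-SVP in the gas phase that comes to 6.2 kcal/mol.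

How does each of these numbers stand against that of the geometry's own level? The shifts are told in the same order. In electronic energy in the gas phase, the change from B3LYP-D3(BJ)/def2-SVP to B3LYP/def2-SVP//B3LYP-D3(BJ)/def2-SVP raises the barrier, counted from the separated molecules, by 6.8 kcal/mol. In electronic energy in the gas phase, the change from B3LYP-D3(BJ)/def2-SVP to B3LYP/6-31G(d)//B3LYP-D3(BJ)/def2-SVP raises the barrier, counted from the separated molecules, by 5.6 kcal/mol. In electronic energy in the gas phase, the change from B3LYP-D3(BJ)/def2-SVP to B3LYP-D3(BJ)/def2-TZVP//B3LYP-D3(BJ)/def2-SVP raises the barrier, counted from the separated molecules, by 2.5 kcal/mol. In electronic energy in the gas phase, the change from B3LYP-D3(BJ)/def2-SVP to M06-2X/6-31G(d)//B3LYP-D3(BJ)/def2-SVP raises the barrier, counted from the separated molecules, by 2.5 kcal/mol. In electronic energy in the gas phase, the change from B3LYP-D3(BJ)/def2-SVP to PBE0-D3(BJ)/def2-SVP//B3LYP-D3(BJ)/def2-SVP moves the barrier, counted from the separated molecules, by 0.1 kcal/mol, which counts as about the same.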